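For a step like this one, how far apart do the barriers from two kinds of calculation lie on one set of geometries, and what should I allow for on the next step of its kind?

Start with the groups on the reacting atoms as drawn in `C=[CH:4][O:6][C:5](=O)[NH:9]N>>O=[C:5]=[O:6].C=[CH:4][NH:9]N`: C4 is the inner carbon of a vinyl group and holds one hydrogen, O6 links C4 to C5, C5 carries a carbonyl oxygen, and N9 carries one hydrogen and an amino group. This step is classed by the bonds that change in it: a carbon-nitrogen bond forms, a carbon-nitrogen bond breaks, a carbon-oxygen bond breaks and a carbon-oxygen single bond becomes a double bond; the other members are steps that start from one molecule, taken from two public data sets and computed anew, that share this pattern. Of a structure only the changing bonds, and which of them have an atom in common, decide on membership; 10 non-hydrogen atoms is the largest member's size.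

The reactant is a single open-chain molecule, the vinyl ester of a carboxylic acid whose carbonyl carbon stands on a hydrazine unit. Two bonds break, C4-O6 and N9-C5, and one forms, N9-C4, while C5-O6 rises to a double bond. At the saddle point, C4, O6, C5 and N9 form a ring of four atoms. Two molecules come out of the one reactant. One is carbon dioxide, in which C5 now bears two double bonds to oxygen. The other is a vinyl hydrazine, in which the new bond gives C4 a nitrogen in place of its oxygen and gives N9 the vinyl group in place of the carbonyl carbon.

Barriers from the minimum at the reactant end of the path, in electronic energy, in the gas phase, on geometries optimised at B3LYP-D3(BJ)/def2-SVP. From B3LYP-D3(BJ)/def2-SVP to ωB97M-V/def2-TZVP this step's barrier goes from 57.5 kcal/mol to 57.0 kcal/mol: by -0.5 kcal/mol. Over 128 steps of the class, computed alike, that change has a median of +1.0 kcal/mol; its middle eight tenths run from -1.4 kcal/mol to +4.9 kcal/mol: this step lies inside that span. Here the allowance outweighs the class's median move, +1.0 kcal/mol; the barrier at ωB97M-V/def2-TZVP of a next step computed alike is estimated by its barrier at B3LYP-D3(BJ)/def2-SVP with the class's median added, give or take 3.9 kcal/mol: of the steps counted, eight of ten or more bear that out. With nothing added this step's barrier at B3LYP-D3(BJ)/def2-SVP lies 0.5 kcal/mol from the one at ωB97M-V/def2-TZVP; the class's median brings it to 58.5 kcal/mol, which is 1.5 kcal/mol off: within the allowance; on this step the median added makes the miss larger, not smaller. The 128 steps counted include this step.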